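Student: For a formyl group handed from one nitrogen to another across a ring of four atoms, how high is the barrier, and what does the saddle point look like?

Here is the problem as it is set. The reaction is `C[N:9]=[CH2:6].C[N:3](C=O)[CH:4]=O>>C[N:9]([CH:4]=O)[CH2:6][N:3](C)C=O`. Barriers are counted from the separate reactants, each as the data set optimised it on its own; unless something else is named they are given in electronic energy, in the gas phase, at B3LYP-D3/TZVP. The energies are the RGD1 data set's own, at B3LYP-D3/TZVP; the set assigned the saddle point to this reaction with a trained classifier and reports no path followed from it at a DFT level; bond orders and charges are ours, at B3LYP-D3(BJ)/def2-SVP on the data set's geometries. Wanted are the barrier and the three distances C6-N3, N9-C4 and N3-C4 at the transition state.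

Begin with the drawings. One reactant, `C[N:9]=[CH2:6]`, is an imine: N9 carries a methyl group and is doubly bonded to the methylene carbon C6. The other reactant, `C[N:3](C=O)[CH:4]=O`, has a nitrogen, N3, that holds a methyl group and two formyl groups; C4 is the carbon of one of these. In the product, `C[N:9]([CH:4]=O)[CH2:6][N:3](C)C=O`, that formyl group sits on N9, and C6 bridges N9 and N3. So the list of changes can be read off the drawings. C6-N3 forms. N9-C4 forms. N3-C4 breaks. C6-N9 drops to a single bond. The four reacting atoms, N9, C6, N3 and C4, make up a ring of four atoms at the transition state.

What would one say from the structures alone? A forecaster reasoned that the small ring should keep lone pairs and pi systems from lining up ideally, which should cost energy. The forecaster argued that two formyl groups should make N3 a good leaving group, and that turning the imine pi bond into a sigma bond should leave the product comfortably below the reactants. It reasoned that these helps would offset the cost of the ring when it fixed its guess for the barrier. The forecaster pictured the attack of N9 on C4 as the more advanced part, so that this new bond should already be fairly short while the contact of C6 with N3 should still be long.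

Now the barrier. The calculation gives a 45.3 kcal/mol barrier in electronic energy at B3LYP-D3/TZVP in the gas phase (above the separate reactants, each as the data set optimised it on its own). On that point, the blind forecast of 29.0 kcal/mol for the barrier in electronic energy at B3LYP-D3/TZVP in the gas phase (above the separate reactants, each as the data set optimised it on its own) came out 16.3 kcal/mol too low. For the balance of the two sides the calculation gives a reaction energy of -24.8 kcal/mol in electronic energy at B3LYP-D3/TZVP in the gas phase (between the molecules of the two sides, each as the data set optimised it on its own). For the back reaction it gives a reverse barrier of 70.1 kcal/mol in electronic energy at B3LYP-D3/TZVP in the gas phase (above the product as the data set optimised it on its own).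

Next the geometry of the ring. The calculation finds lengths of 2.47 Å for C6-N3 and 1.51 Å for N9-C4 and 2.21 Å for N3-C4 at the transition state. For the bond to the methylene carbon, the forecast of 2.05 Å for C6-N3 came out 0.42 Å too short. For the bond to the formyl carbon, the forecast of 1.75 Å for N9-C4 came out 0.24 Å too long.

How far has each bond come? A word on terms: by bond order is meant the Wiberg bond order in the IAO basis, by charge the IAO charge, at B3LYP-D3(BJ)/def2-SVP on the data set's geometries. By this count C6-N3 stands at 21% of its change in bond order at the transition state, N9-C4 stands at 70% of its change in bond order, and N3-C4 stands at 76% of its change in bond order. Comparing the two new bonds, N9-C4 is further along than C6-N3 at the transition state. The former double bond of the imine keeps a bond order of 1.62 for C6-N9 at the transition state. As to where charge sits in the ring, the calculation puts a charge of -0.41 e on N3 and a charge of 0.32 e on C4.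

Answer: a barrier of 45.3 kcal/mol in electronic energy at B3LYP-D3/TZVP in the gas phase (above the separate reactants, each as the data set optimised it on its own); C6-N3 at 2.47 Å and N9-C4 at 1.51 Å and N3-C4 at 2.21 Å at the transition state.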